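Which bonds have to be made and broken when this molecule comes apart: `N#C[C:1]1=[C:9](C#N)[C@:11]2(c3cccc(Cl)c3)[CH:3]=[CH:8][C@H:4]1[CH2:10][CH2:5]2>>N#C[c:1]1[c:9](C#N)[c:11](-c2cccc(Cl)c2)[cH:3][cH:8][cH:4]1.[CH2:10]=[CH2:5]`?

The step drawn here, read from left to right, is a retro-Diels-Alder loss of an alkene from a bicyclooctadiene to an arene.

Two bonds break, C11-C5 and C4-C10, and each joins a bridgehead carbon to a methylene carbon. Nothing new is joined between atoms that stand apart in the reactant: every other change is a change of bond order between atoms already bonded. C10-C5 rises to a double bond, and those two carbons make up the ethene `C=C`.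

Now look at the reactant, `N#C[C:1]1=[C:9](C#N)[C@:11]2(c3cccc(Cl)c3)[CH:3]=[CH:8][C@H:4]1[CH2:10][CH2:5]2`. Its bridgeheads are C11 and C4, and three bridges of two carbons each link them. In the first bridge, C9 and C1 are joined by a double bond, and each bears a cyano group. In the second, C3 and C8 are joined by a double bond, and each bears one hydrogen. The third is the pair of methylene carbons, with C5 on C11 and C10 on C4. C11 also bears an aryl ring with chlorine at its meta position, and C4 bears a hydrogen. Any two bridges and the two bridgeheads make a six-membered ring.

C11-C9, C11-C3, C1-C4 and C4-C8 are single bonds in the reactant, and all four gain double-bond character. C9-C1 and C8-C3 are the two double bonds as drawn, and they become ring bonds of the arene. New in the product `N#C[c:1]1[cH:4][cH:8][cH:3][c:11](-c2cccc(Cl)c2)[c:9]1C#N` is the benzene ring of C1, C9, C11, C3, C8 and C4: C1 and C9 bear the cyano groups, C11 bears the aryl ring, and C3, C8 and C4 bear one hydrogen each.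

Counted from the reactant at its lowest located minimum; in this class one molecule passes through the saddle point; all at B3LYP-D3(BJ)/def2-SVP in the gas phase, the geometries and harmonic frequencies too.

The energy that vibrations keep at absolute zero, the zero-point energy, differs between starting point and saddle point: that difference is added.

28.4 kcal/mol in electronic energy, 25.7 kcal/mol with zero-point energy: a correction of -2.7 kcal/mol.

Over 113 counted reactions of the class: a median of -2.7 kcal/mol, -3.0 kcal/mol to -2.5 kcal/mol for four in five.

Among these reactions a correction of -2.7 kcal/mol brought the electronic barrier to the one with zero-point energy, within a margin of 0.3 kcal/mol, in at least four cases in five.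

Here: 28.4 kcal/mol less 2.7 kcal/mol leaves 25.7 kcal/mol, against 25.7 kcal/mol computed: 0.0 kcal/mol apart, inside the margin.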